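The structures as drawn: `C[C:8]#[N+:7][CH2-:6].C/[CH:4]=[CH:9]/C1OCCO1>>C[C:8]1=[N:7][CH2:6][C@H:4](C)[C@H:9]1C1OCCO1`. A methyl group sits on C8, and N7 next to it carries the formal positive charge. C6 is a bare methylene end with the formal negative charge. On the alkene, C4 bears a methyl group and C9 bears a dioxolane ring through its acetal carbon. C8-C9 and C6-C4 form, C8-N7 drops from a triple to a double bond, and C9-C4 drops to a single bond. The product holds a five-membered ring with one nitrogen.

As drawn, from left to right, this step is a 1,3-dipolar cycloaddition of a nitrile ylide to an alkene.

What would one expect from these structures? The forecaster reasoned that the ylide was among the most reactive dipoles because its C6 end was strongly nucleophilic and its frontier orbitals lay close in energy. The forecaster judged the alkene to be neither activated nor deactivated. Addition should therefore run over a low barrier. The forecaster expected substitution at both alkene carbons to raise that barrier somewhat because both ends had to bend and approach a substituted carbon. For the overall change, the forecaster expected a strongly downhill reaction because two strong sigma bonds and an imine would replace a weak pi bond and a charge-separated ylide.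

How high is the barrier? Here the level is ωB97M-V/def2-TZVP//B3LYP-D3(BJ)/def2-SVP in the gas phase, energies are told in electronic energy and a barrier is measured from the separated molecules, save where something else is named. The calculation finds a barrier that comes to 5.1 kcal/mol above the separated molecules, in electronic energy at ωB97M-V/def2-TZVP//B3LYP-D3(BJ)/def2-SVP in the gas phase. The blind forecast of 9.0 kcal/mol for the barrier in electronic energy above the separated molecules at ωB97M-V/def2-TZVP//B3LYP-D3(BJ)/def2-SVP in the gas phase lies 3.9 kcal/mol over the calculated value.

What does the kind of energy do to that number? The first step along the way brings a barrier that comes to 5.9 kcal/mol above the separated molecules, in electronic energy with zero-point energy at ωB97M-V/def2-TZVP//B3LYP-D3(BJ)/def2-SVP in the gas phase. Enthalpy comes next, with a barrier that comes to 5.5 kcal/mol above the separated molecules, in enthalpy at ωB97M-V/def2-TZVP//B3LYP-D3(BJ)/def2-SVP in the gas phase. The move to free energy gives a barrier that comes to 18.0 kcal/mol above the separated molecules, in free energy (harmonic, 1 atm) at ωB97M-V/def2-TZVP//B3LYP-D3(BJ)/def2-SVP in the gas phase.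

The treatment of low modes after Grimme gives each vibration an entropy between that of a harmonic oscillator and that of a free rotor, closer to the rotor the softer the vibration, while zero-point energy and enthalpy stay harmonic. This treatment yields a barrier that comes to 18.7 kcal/mol above the separated molecules, in free energy (low modes after Grimme, 1 atm) at ωB97M-V/def2-TZVP//B3LYP-D3(BJ)/def2-SVP in the gas phase.

The standard state is the remaining choice. The harmonic treatment then has a barrier that comes to 16.1 kcal/mol above the separated molecules, in free energy (harmonic, 1 M) at ωB97M-V/def2-TZVP//B3LYP-D3(BJ)/def2-SVP in the gas phase. The low-mode treatment has a barrier that comes to 16.8 kcal/mol above the separated molecules, in free energy (low modes after Grimme, 1 M) at ωB97M-V/def2-TZVP//B3LYP-D3(BJ)/def2-SVP in the gas phase.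

From where is the climb counted? Up to this point the count began at the separated molecules, but the two partners also form a complex. From that second starting point the calculation has a barrier that comes to 9.8 kcal/mol above the complex of the two partners, in electronic energy at ωB97M-V/def2-TZVP//B3LYP-D3(BJ)/def2-SVP in the gas phase. The low-mode treatment there has a barrier that comes to 11.7 kcal/mol above the complex of the two partners, in free energy (low modes after Grimme, 1 M) at ωB97M-V/def2-TZVP//B3LYP-D3(BJ)/def2-SVP in the gas phase.

How far apart do the two starting points lie? Counted from the complex of the two partners the barrier in electronic energy at B3LYP-D3(BJ)/def2-SVP in the gas phase is 6.3 kcal/mol higher than counted from the separated molecules. Keep basis-set superposition in mind: with a double-zeta basis, partners that sit close use each other's basis functions, so the complex and the saddle point both come out a few kcal/mol too low relative to the separated molecules.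

Where does the step lead? The path ends with a reaction energy that comes to -74.6 kcal/mol between the minima at the two ends of the path, in electronic energy at ωB97M-V/def2-TZVP//B3LYP-D3(BJ)/def2-SVP in the gas phase. The same path also has a reaction energy that comes to -66.4 kcal/mol between the minima at the two ends of the path, in electronic energy at B3LYP-D3(BJ)/def2-SVP in the gas phase. The two sides show a reaction energy that comes to -79.3 kcal/mol between the separate, relaxed molecules of the two sides, in electronic energy at ωB97M-V/def2-TZVP//B3LYP-D3(BJ)/def2-SVP in the gas phase. The blind forecast of -62.0 kcal/mol for the reaction energy in electronic energy between the separate, relaxed molecules of the two sides at ωB97M-V/def2-TZVP//B3LYP-D3(BJ)/def2-SVP in the gas phase lies 17.3 kcal/mol over the calculated value.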